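Take the groups at the reacting atoms as drawn in `C[N:4](O[CH:6]=[CH2:7])[C:1](N)=O>>C[N:4]1O[CH:6]1[CH2:7][C:1](N)=O`: N4 carries a methyl group and an oxygen, and next to it stands C1 with its carbonyl oxygen and an amino group. The steps of one class all share one pattern of changing bonds between the same elements; in this step a carbon-carbon bond forms, a carbon-nitrogen bond forms, a carbon-nitrogen bond breaks and a carbon-carbon double bond becomes a single bond; the members are steps that start from one molecule, taken from two public data sets and computed anew. For the class it counts which bonds change and which of them share an atom, nothing else in the molecule; no member has more than 10 non-hydrogen atoms. What is this molecule, then? It is a urea with C1 as its carbonyl carbon, and the oxygen on N4 links that nitrogen to a vinyl group. What sits on the vinyl carbons? C6 bears the oxygen and one hydrogen, and C7 is a methylene end with two hydrogens. Which bonds change? Two bonds form, C1-C7 and N4-C6; one breaks, N4-C1; and C6-C7 drops to a single bond. At the saddle point, C1, N4, C6 and C7 make up a ring of four atoms. And what is new in the product? It holds a three-membered ring of N4, the oxygen and C6. N4 bears the methyl group and its two ring bonds, while C6 bears one hydrogen and C7. C7 is now a methylene group between C6 and C1, and C1 heads a primary amide. One level throughout, B3LYP-D3(BJ)/def2-SVP, gas phase, geometries and harmonic frequencies included; in this class one molecule passes through the saddle point; each barrier is taken from the minimum at the reactant end of the path. Zero-point energy is what a molecule's vibrations keep at absolute zero; a barrier takes in its change from starting point to saddle point. For this step the calculation gives 75.1 kcal/mol in electronic energy and 73.2 kcal/mol with zero-point energy: its correction is -1.9 kcal/mol. -2.0 kcal/mol is the median correction over 180 of the class's steps, and -3.8 kcal/mol to -1.2 kcal/mol holds four in five of them; the step told here lies inside that range. For a further step of the class: its electronic barrier less 2.0 kcal/mol, margin 1.8 kcal/mol: enough in at least four of five counted steps. The rule's answer for this step is 73.1 kcal/mol, the calculated barrier 73.2 kcal/mol; they part by 0.1 kcal/mol: inside the margin.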